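Let us start with what is drawn on the board. The azide `N#CC[N:7]=[N+:4]=[N-:5]` carries a cyanomethyl arm on N7, with N4 in the middle and N5 at the open end. The alkene `[CH2:8]=[C:1](C)CC` has a methyl and an ethyl group on C1, while C8 is a plain methylene end. In the product `CC[C@:1]1(C)[CH2:8][N:5]=[N:4][N:7]1CC#N` the bonds N7-C1 and N5-C8 are new bonds, and C1 has become a carbon with four non-hydrogen neighbours. At the saddle point the reacting atoms form a ring of five atoms.

How high is the climb? The forecaster reasoned that the two alkyl groups on the alkene and the cyanomethyl group on the azide should help the orbital pairing of the two partners. It reasoned that the making of a bond at a fully substituted carbon would cost something. It also thought that azides should add to simple alkenes slowly among dipoles, so that the climb should end up on the high side. For the reaction energy, the forecaster argued that two pi bonds traded for two sigma bonds should release energy, and that the packed quaternary centre in the ring would take some of that release back.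

Now we need a convention before we write any value: unless something else is named, an energy here is an electronic energy at ωB97M-V/def2-TZVP on geometries from B3LYP-D3(BJ)/def2-SVP in the gas phase, and a barrier is counted from the separated molecules. With that fixed, we write next to the saddle point a barrier of 18.6 kcal/mol in electronic energy above the separated molecules at ωB97M-V/def2-TZVP//B3LYP-D3(BJ)/def2-SVP in the gas phase. On the height of the climb, the blind forecast of 22.0 kcal/mol for the barrier in electronic energy above the separated molecules at ωB97M-V/def2-TZVP//B3LYP-D3(BJ)/def2-SVP in the gas phase came out 3.4 kcal/mol too high. For the other side of the arrow we note a reaction energy in electronic energy between the separate, relaxed molecules of the two sides at ωB97M-V/def2-TZVP//B3LYP-D3(BJ)/def2-SVP in the gas phase that comes to -33.3 kcal/mol. The blind forecast of -24.0 kcal/mol for the reaction energy in electronic energy between the separate, relaxed molecules of the two sides at ωB97M-V/def2-TZVP//B3LYP-D3(BJ)/def2-SVP in the gas phase came out 9.3 kcal/mol too high.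

From where do we count? The two partners can meet in a complex ahead of the saddle point, and from that zero we find a barrier of 22.8 kcal/mol in electronic energy above the complex of the two partners at ωB97M-V/def2-TZVP//B3LYP-D3(BJ)/def2-SVP in the gas phase.

Next we keep the geometries and change only the level. Side by side, with the saddle point and the minima on both sides kept as optimised at B3LYP-D3(BJ)/def2-SVP, the barrier in electronic energy above the separated molecules in the gas phase comes to 11.9 kcal/mol at B3LYP-D3(BJ)/def2-SVP, 21.2 kcal/mol at M06-2X/def2-TZVP, 16.9 kcal/mol at ωB97X-D/6-311+G(d,p), 16.0 kcal/mol at ωB97X-D/def2-SVP and 18.6 kcal/mol at ωB97M-V/def2-TZVP. Against the geometry's own level, in electronic energy in the gas phase, the change from B3LYP-D3(BJ)/def2-SVP to M06-2X/def2-TZVP//B3LYP-D3(BJ)/def2-SVP raises the barrier, counted from the separated molecules, by 9.4 kcal/mol. Likewise, in electronic energy in the gas phase, the change from B3LYP-D3(BJ)/def2-SVP to ωB97X-D/6-311+G(d,p)//B3LYP-D3(BJ)/def2-SVP raises the barrier, counted from the separated molecules, by 5.0 kcal/mol. With the small basis kept, in electronic energy in the gas phase, the change from B3LYP-D3(BJ)/def2-SVP to ωB97X-D/def2-SVP//B3LYP-D3(BJ)/def2-SVP raises the barrier, counted from the separated molecules, by 4.1 kcal/mol.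

The medium comes at the end of our round. For acetonitrile, going from the gas phase to a conductor-like polarizable continuum model of acetonitrile at B3LYP-D3(BJ)/def2-SVP, in electronic energy, raises the barrier, counted from the separated molecules, by 1.2 kcal/mol, and going from the gas phase to the SMD (solvation model based on density) continuum model of acetonitrile at B3LYP-D3(BJ)/def2-SVP, in electronic energy, moves the barrier, counted from the separated molecules, by 0.1 kcal/mol, which counts as about the same. For toluene, going from the gas phase to a conductor-like polarizable continuum model of toluene at B3LYP-D3(BJ)/def2-SVP, in electronic energy, moves the barrier, counted from the separated molecules, by 0.7 kcal/mol, which counts as about the same, and going from the gas phase to the SMD (solvation model based on density) continuum model of toluene at B3LYP-D3(BJ)/def2-SVP, in electronic energy, moves the barrier, counted from the separated molecules, by 0.3 kcal/mol, which counts as about the same.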